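`CC[C@@H]1[C@@H]2[CH2:4][C@@H:1]2[O:6]1`

C4-H1, C1-H1, C1-C4 and O6-C1 are the bonds to follow in the reaction as drawn: `CC[C@@H]1[C@@H]2[CH2:4][C@@H:1]2[O:6]1>>CC[C@@H]1[C@H]([CH3:4])[C-:1]=[O+:6]1`. What changes in this step is this: a carbon-hydrogen bond forms, a carbon-carbon bond breaks, a carbon-hydrogen bond breaks and a carbon-oxygen single bond becomes a double bond; the class of this step holds steps that start from one molecule, taken from two public data sets and computed anew, that share one pattern of such changes with it. The sorting looks at the changing bonds and at which of them share an atom, at nothing beyond in the molecule; the members hold up to 10 non-hydrogen atoms. The reactant is a neutral fused bicycle: a three-membered carbon ring and a four-membered ring holding the oxygen O6 share one carbon-carbon bond, the bond between C1 and a second ring-fusion carbon that carries no label. C1 bears H1 and is bonded to O6, to C4 and to that second fusion carbon. C4 is the methylene corner of the three-membered ring, bonded to both fusion carbons. O6 is an ether oxygen, linking C1 to the ring carbon that bears the ethyl group. In the step, C1-H1 breaks and C4-H1 forms, with H1 passing from C1 to C4. C1-C4 breaks in the same step, which opens the three-membered ring, and O6-C1 rises to a double bond. New in the product is a methyl group, C4, on the former fusion carbon; C1 now has two neighbours, that carbon and O6, and a formal negative charge, while O6 has a formal positive charge. The two barriers are taken from the minimum at the reactant end of the path; one level serves throughout, B3LYP-D3(BJ)/def2-SVP in the gas phase, for geometries and harmonic frequencies too; in this class one molecule passes through the saddle point. To the electronic barrier is added the change in zero-point energy, the energy that a molecule's vibrations keep even at absolute zero. A correction of -3.6 kcal/mol leads from this step's barrier of 55.5 kcal/mol in electronic energy to 51.9 kcal/mol with zero-point energy. 199 steps counted for the class: a median correction of -4.3 kcal/mol, four in five between -5.3 kcal/mol and -3.2 kcal/mol; this step's correction lies inside that range. An estimate for a further step of the class: its electronic barrier with 4.3 kcal/mol taken off, give or take 1.1 kcal/mol; at least four counted steps in five bear that out. 55.5 kcal/mol less 4.3 kcal/mol leaves 51.2 kcal/mol; computed: 51.9 kcal/mol; the gap, 0.7 kcal/mol, lies inside the margin.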